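In `C/[CH:1]=[CH:6]/[CH:2]=[CH:7]\[C:4](Cl)=[C:5]=O>>C[C@H:1]1[CH:6]=[CH:2][CH:7]=[C:4](Cl)[C:5]1=O` a methyl group sits on C1, one end of the new bond, and a chlorine atom sits on C4, next to C5, the other end. The step drawn here, read from left to right, is a six-electron ring closure of a dienylketene to a cyclohexa-2,4-dienone. The reactant `C/[CH:1]=[CH:6]/[CH:2]=[CH:7]\[C:4](Cl)=[C:5]=O` is an open chain: C1 is double-bonded to C6, C2 to C7, and C5 to both C4 and the oxygen, which makes C4, C5 and the oxygen the ketene unit. The double bond between C2 and C7 is drawn cis. C5-C1 forms. C5-C4 drops to a single bond, C4-C7 rises to a double bond, C7-C2 drops to a single bond, C2-C6 rises to a double bond, and C6-C1 drops to a single bond. New in the product `C[C@H:1]1[CH:6]=[CH:2][CH:7]=[C:4](Cl)[C:5]1=O` is a carbocycle of six atoms, in which C1 is a stereocentre bearing methyl and hydrogen, and C5 is a ring ketone carbon. Counted from the reactant at its lowest located minimum: electronic energies, gas phase, geometries from B3LYP-D3(BJ)/def2-SVP throughout. +2.8 kcal/mol: by so much this step's barrier moves from B3LYP-D3(BJ)/def2-SVP, 5.4 kcal/mol, to ωB97M-V/def2-TZVP, 8.2 kcal/mol. For that change the class's median is +2.8 kcal/mol over 115 steps computed alike; eight of ten lie between +2.0 kcal/mol and +3.5 kcal/mol; this step lies inside that span. For a next step computed alike expect the barrier at ωB97M-V/def2-TZVP within 0.8 kcal/mol of its barrier at B3LYP-D3(BJ)/def2-SVP plus the class's median: eight of ten or more of the counted steps lay inside. This step's own barriers, 5.4 kcal/mol at B3LYP-D3(BJ)/def2-SVP and 8.2 kcal/mol at ωB97M-V/def2-TZVP, differ by 2.8 kcal/mol; once the median is added the distance is 0.0 kcal/mol (the sum: 8.2 kcal/mol): within the allowance. This step is one of the 115 steps counted.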